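I have one pair of molecules and two ways to join them. The partners are `[CH:9]#[N+:2][NH-:6]` and `COC(OC)/[CH:5]=[CH:1]/C`, the same on both paths. I read the chain of C9, N2 and N6 at once. C9 carries one hydrogen and a triple bond to N2. N2 carries a formal positive charge. N6 carries a hydrogen and a formal negative charge. Then I read the alkene. C5 and C1 share the double bond, C5 holds the dimethoxymethyl group, and C1 holds the methyl group. The two ends of the chain meet the two ends of the double bond, and there are two ways to pair them.

Path 2 is `[CH:9]#[N+:2][NH-:6].COC(OC)/[CH:5]=[CH:1]/C>>COC(OC)[C@@H:5]1[CH:9]=[N:2][NH:6][C@H:1]1C`. There C9-C5 forms and N6-C1 forms. The dimethoxymethyl group lands on the ring carbon joined to C9, and the methyl group lands on the ring carbon joined to N6. Path 1 is `[CH:9]#[N+:2][NH-:6].COC(OC)/[CH:5]=[CH:1]/C>>COC(OC)[C@H:5]1[NH:6][N:2]=[CH:9][C@@H:1]1C`. There C9-C1 forms and N6-C5 forms. The groups trade places: the dimethoxymethyl group now stands on the ring carbon joined to N6, and the methyl group on the ring carbon joined to C9.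

Now I note what the paths share. Two bonds form on each path. C5-C1 drops to a single bond on each path. C9-N2 is drawn triple in the partner and double in the product. Each product is a ring of five atoms: C9, N2, N6, C5 and C1. The fork lies in the pairing of the ends.

I write down what is open. How far has each path come at its transition state? How high is each barrier? Which path has the smaller barrier, and by how much? What differs between the two transition states? I take these in turn.

I fix my measures for bonds and atoms. The charges are IAO charges and the bond orders are of Wiberg's kind, in the IAO basis, at B3LYP-D3(BJ)/def2-SVP. On both paths the reacting atoms form a ring of five atoms at the transition state. Where on the path does that point lie? The transition state is early in both paths.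

I turn to the heights of the two barriers. Energies are given in electronic energy at ωB97M-V/def2-TZVP//B3LYP-D3(BJ)/def2-SVP in the gas phase and a barrier is counted from the separated molecules, unless something else is named. From path 2 to path 1 the barrier in electronic energy above the separated molecules at ωB97M-V/def2-TZVP//B3LYP-D3(BJ)/def2-SVP in the gas phase goes up by 1.1 kcal/mol, from 6.6 kcal/mol to 7.7 kcal/mol. I commit to that gap as the answer on the barriers. On these two barriers, path 2 is favoured over path 1, of the paths computed.

Now I look at the transition states themselves. I begin with what they share: the two paths are about the same in the mean share of their change in bond order that the two forming bonds have made, the charge on C9 and the synchronicity, all at the transition state. I give my attention to what remains.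

On path 1, how do C9-C1 and N6-C5 stand against each other? C9-C1 and N6-C5 are about equally far along at the transition state of path 1.

Next I want the charges on the reacting atoms, one path at a time. Path 2 has a charge of -0.38 e on N6 at the transition state of path 2, a charge of -0.19 e on C5 and a charge of -0.10 e on C1. Path 1 has a charge of -0.36 e on N6 at the transition state of path 1, a charge of -0.16 e on C5 and a charge of -0.13 e on C1. I set these two lists side by side, atom by atom, and move on.

The two ring products carry their groups in different places. How do the two reactions compare in energy from end to end? The reaction energy in electronic energy between the separate, relaxed molecules of the two sides at ωB97M-V/def2-TZVP//B3LYP-D3(BJ)/def2-SVP in the gas phase on path 2, -70.4 kcal/mol, and that on path 1, -70.0 kcal/mol, are about the same.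

One pair of numbers remains for the two barriers. The barrier in electronic energy above the separated molecules at B3LYP-D3(BJ)/def2-SVP in the gas phase on path 1, 4.1 kcal/mol, is higher than that on path 2, 2.8 kcal/mol.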